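`COCC(COC)[S@@H+:3][SiH2-:8]`

Start with two bonds, Si8-H3 and S3-H3, in `COCC(COC)[S@@H+:3][SiH2-:8]>>COCC(COC)[S:3][SiH3:8]`: which one must you make, and which one must you break? As drawn, from left to right, this step is a shift of a hydrogen from sulfur to silicon in the Lewis adduct of a silylene with a single thiol molecule, the second half of the insertion into the S-H bond, computed in the gas phase. You make Si8-H3 and you break S3-H3, and H3 is the atom the two bonds share. What stands on the left? A single molecule, `COCC(COC)[SH+:3][SiH2-:8]`. Its S3 carries a formal plus charge and three bonds: one to H3, one to Si8, and one to a carbon that bears a hydrogen and two methoxymethyl groups. Its Si8 carries a formal minus charge, two hydrogens and the bond to S3. And on the right? Again a single molecule, `COCC(COC)[S:3][SiH3:8]`, and this one is neutral, with formal charges on neither S3 nor Si8. Here S3 has two bonds, one to that same carbon and one to Si8. Si8 holds three hydrogens, and H3 is one of them.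

The two levels differ in how the energy is computed, not in the structures: the geometries are those of B3LYP-D3(BJ)/def2-SVP; each reaction energy is taken between the reactant and the product, each at its lowest located minimum; the energies are electronic, in the gas phase. This step's reaction energy reads -44.0 kcal/mol at B3LYP-D3(BJ)/def2-SVP and -44.9 kcal/mol at ωB97M-V/def2-TZVP; that is a shift of -0.9 kcal/mol. Over 141 counted steps of this class, shifts run from -2.5 kcal/mol to -0.9 kcal/mol in eight cases of ten, with a median of -1.7 kcal/mol; this step is among those counted and lies at the upper end of that span. On a further step of the class, the estimate of the reaction energy at ωB97M-V/def2-TZVP is the value at B3LYP-D3(BJ)/def2-SVP less 1.7 kcal/mol, give or take 0.8 kcal/mol (how far that span reaches from its median); the margin is on the shift between the two levels alone, not on how accurate either level is. Worked on this step, -44.0 kcal/mol less 1.7 kcal/mol makes -45.7 kcal/mol, where ωB97M-V/def2-TZVP gives -44.9 kcal/mol, 0.8 kcal/mol away, inside the margin; the rule aside, 0.9 kcal/mol separates the value at B3LYP-D3(BJ)/def2-SVP from the value at ωB97M-V/def2-TZVP.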